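Start with what sits on the reacting atoms in `O=[C:5]([CH:4]=[N+:8]=[N-:9])[CH2:7]Cc1cc(F)cc(F)c1`. C5 is the ketone carbon: it carries the oxygen and has two carbon neighbours, C4 and C7. C4 is the diazo carbon, with one hydrogen and a double bond to N8, and N8 has a double bond to N9; as drawn, N8 has the formal plus charge and N9 the formal minus charge. C7 is a methylene carbon. Its other neighbour is a second methylene, which carries a phenyl ring with two fluorine atoms, both meta to the chain.

Drawn in full, the step is `O=[C:5]([CH:4]=[N+:8]=[N-:9])[CH2:7]Cc1cc(F)cc(F)c1>>[N:9]#[N:8].O=[C:5]=[CH:4][CH2:7]Cc1cc(F)cc(F)c1`. The step drawn here, read from left to right, is a Wolff rearrangement.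

One molecule goes in and two come out: the diazo ketone on the left, dinitrogen and a ketene on the right. Two bonds break and one forms. C4-N8 breaks, which sets N8 and N9 free as dinitrogen, and N8-N9 becomes a triple bond. C7-C5 breaks and C7-C4 forms, which shifts the methylene carbon C7 from the ketone carbon to its neighbour. C5-C4 rises to a double bond. In the ketene, C4 bears its hydrogen, C7 and the double bond to C5, while C5 has just two neighbours, C4 and the oxygen, with a double bond to each. Neither formal charge remains.

On geometries from B3LYP-D3(BJ)/def2-SVP throughout: electronic energies in the gas phase, with barriers from the reactant at its lowest located minimum. At M06-2X/def2-TZVP this step's barrier is 37.2 kcal/mol, at ωB97M-V/def2-TZVP 33.2 kcal/mol: a move by -4.0 kcal/mol. In its class, 107 steps computed alike, the same change comes to -4.0 kcal/mol in the median and to between -4.3 kcal/mol and -3.7 kcal/mol in eight of ten: this step lies inside that span. With the median of the class added, the barrier at M06-2X/def2-TZVP met the one at ωB97M-V/def2-TZVP within 0.3 kcal/mol in eight of ten or more of the counted steps; the same sum and allowance serve for a next step computed alike. Left as it stands, this step's 37.2 kcal/mol at M06-2X/def2-TZVP lies 4.0 kcal/mol from its barrier at ωB97M-V/def2-TZVP; once the median is added the distance is 0.0 kcal/mol (the sum: 33.2 kcal/mol): within the allowance. The 107 steps counted include this step.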